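`[c:7]1([NH:9][C:8]([C@@H:3]([CH3:2])CSc2[n:1]nc(-c3ccncc3)s2)=[O:4])[c:5](cccc1Cl)Cl`

We begin at the bond C8-N9, the link between a carbonyl carbon and an amide nitrogen, and we put the whole molecule on the board: `[c:7]1([NH:9][C:8]([C@@H:3]([CH3:2])CSc2[n:1]nc(-c3ccncc3)s2)=[O:4])[c:5](cccc1Cl)Cl`. The step is a turn around the bond from carbon to nitrogen of an N-aryl amide. On the carbon side, C8 holds O4 and C3. On the nitrogen side, N9 holds H9 and C7. C7 belongs to a benzene ring, and a chlorine sits on C5 and on the other ring carbon beside C7, one flanking the bond N9-C7 on each side. C3 is a stereocentre: it carries the methyl carbon C2, a hydrogen, and a methylene that leads through a sulfur to a thiadiazole ring. N1 lies in that ring, bonded to the carbon that holds the sulfur, and a pyridine ring hangs from the opposite carbon of the thiadiazole. Energies and geometries were taken from OrbMol v2, a neural network potential. The drawing gives us bonds and leaves the motion open, and we write our questions beside it. Which group stands on the side of O4 at each stage? What happens to the length of C8-N9, and does N9 stay a flat centre? Does H9 stay in contact with N1, out at the end of the side chain? Do the groups on C3 and C7 sit still while the amide turns? What does the climb cost, and do the two minima lie level?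

We take the torsions first. The side of O4 is held by C7 before the turn and by H9 after the turn. At the saddle point the torsion O4-C8-N9-H9 comes to 47°; it is about -165° before the turn and about -5° after the turn. The torsion O4-C8-N9-C7 reads -83° in the transition state, against about -10° before the turn and about 180° after the turn. At the saddle point both groups on N9 lean toward O4, one on each face of the carbonyl plane. Now we put lengths and angles on the board. C8-N9 is 1.37 Å before the turn, 1.45 Å at the saddle and 1.37 Å after the turn. The sum of the three bond angles at N9 is 356° before the turn, about 340° at the saddle point and 359° after the turn. C8-C3 is 1.52 Å before the turn, 1.51 Å at the saddle and 1.52 Å after the turn. We follow the side chain outward. The contact H9···N1 passes from 2.2 Å before the turn to 6.0 Å in the transition structure and to 5.1 Å after the turn. Our question about the neighbours has its answer as well. The group joined through C3-C8 turns as well. Before the turn the torsion C2-C3-C8-O4 is about -25°, at the transition state -98°, after the turn about -45°. The group joined through N9-C7 turns as well. The tilt about N9-C7, counted from flat, is about 70° before the turn, about 30° in the transition state and about 70° after the turn.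

OrbMol v2 aims to copy ωB97M-V with def2-TZVPD. We turn now to the last column on the board. Values are gas-phase electronic energy, measured from the starting form. The turn faces a 16.6 kcal/mol barrier. The path started from one initial conformer. Beside it we write 15.2 kcal/mol for the reverse step. The second minimum sits 1.4 kcal/mol above the first. Only one of the two paths over the top was computed.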